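The forecaster could see the two drawn molecules, the ring they make and the bonds that change. It could see no energy, no geometry and no bond order from any calculation. The starting pair is `C[CH:7]=[O:5]` and `C/[CH:9]=[O+:6]\[O-:8]`, and the product is `C[C@@H:7]1[O:8][O:6][C@H:9](C)[O:5]1`, a five-membered ring that holds three oxygen atoms and carries a methyl group on each of its two carbon atoms. To name the two sides, partner A is `C[CH:7]=[O:5]`, which bears O5 and C7, and partner B is `C/[CH:9]=[O+:6]\[O-:8]`, which bears O6, O8 and C9. As drawn, O8 carries a formal negative charge and O6 a formal positive one. Two bonds form: C9-O5 is a new bond, and O8-C7 is a new bond as well. The carbon-oxygen double bond of each starting molecule is drawn as a ring single bond in the product.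

From these drawings the forecaster reasoned that the step would release a great deal of energy. It thought of the charged molecule as a high-energy species, and it expected two ordinary single bonds in place of the charged unit to be a strong pull. The forecaster argued that the charges at the two reacting ends would suit each other, and it expected the climb from the separated molecules to be very small yet still positive. On geometry, the forecaster pictured the negative oxygen O8 attacking C7 first, so it expected O8-C7 to be partway to bonding at the saddle point. It expected C9-O5 to trail and to remain a contact of atoms that do not yet bond. The forecaster thought both new bonds would still be long there, and it expected the two molecules to keep their shapes. It concluded that the saddle point would lie close to the starting side.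

Now to the computed geometry of the saddle point, taking the bond from the negative oxygen as the opening item. The optimised structure has O8-C7 measuring 2.10 Å at the transition state. The forecast of 2.10 Å for O8-C7 came out exactly right, which counts as a hit. The other new bond is the one between the carbon of partner B and the oxygen of partner A. Here the calculation finds C9-O5 measuring 2.20 Å. For this second distance, the forecast of 2.55 Å for C9-O5 came out 0.35 Å too long. In the finished ring the same two contacts end as C9-O5 measuring 1.42 Å at the product end of the path and O8-C7 measuring 1.41 Å.

How far has the bonding come at that point? A word on definitions is needed: charges are IAO charges and bond orders are Wiberg bond orders in the IAO basis, at B3LYP-D3(BJ)/def2-SVP. By that count, O8-C7 has covered 27% of the way to its product bond order at the transition state. For its companion, C9-O5 has covered 18% of the way to its product bond order. Over the pair, the two forming bonds have made 23% of their change in bond order on average. On the place of the saddle point along the path, the blind forecast that the transition state would be early holds: this is an early transition state.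

What remains is the energy, and that needs a convention: what follows is electronic energy at ωB97M-V/def2-TZVP on geometries from B3LYP-D3(BJ)/def2-SVP in the gas phase wherever nothing else is named, with each barrier counted from the separated molecules. The ring closure as a whole comes with a -53.7 kcal/mol reaction energy in electronic energy between the separate, relaxed molecules of the two sides at ωB97M-V/def2-TZVP//B3LYP-D3(BJ)/def2-SVP in the gas phase. As for what the height of the saddle point is made of, the 4.3 kcal/mol of electronic energy to distort partner A, the 8.4 kcal/mol of electronic energy to distort partner B and the electronic interaction energy of -20.6 kcal/mol between them add up to the barrier of -7.9 kcal/mol in electronic energy above the separated molecules at B3LYP-D3(BJ)/def2-SVP in the gas phase. The saddle point then comes out with a barrier of -5.8 kcal/mol in electronic energy above the separated molecules at ωB97M-V/def2-TZVP//B3LYP-D3(BJ)/def2-SVP in the gas phase. The blind forecast of 3.0 kcal/mol for the barrier in electronic energy above the separated molecules at ωB97M-V/def2-TZVP//B3LYP-D3(BJ)/def2-SVP in the gas phase came out 8.8 kcal/mol too high.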